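Student: How far along its path does the saddle point of this step lie, and does the step go with the others of its class?

Tutor: Start with the groups at the reacting atoms, which you can read straight off `[CH:6]#[N+:1][NH-:7].COC(=O)[CH:2]=[CH2:4]>>COC(=O)[C@@H:2]1[NH:7][N:1]=[CH:6][CH2:4]1`. On the left stands `[CH:6]#[N+:1][NH-:7]`, a chain of three heavy atoms: C6, N1 and N7. C6 is a terminal carbon with one hydrogen and no other substituent, tied to N1 by a triple bond. N1 carries a formal plus charge and has nothing on it beyond its two neighbours. N7 carries a formal minus charge and one hydrogen. The partner `[CH2:4]=[CH:2]C(=O)OC` has a carbon-carbon double bond between C2 and C4. C4 is a methylene end with two hydrogens. C2 has one hydrogen and the ester group, whose carbonyl carbon is bonded directly to C2 and whose single-bonded oxygen bears a methyl group. The ester group on C2 is thus the one substituent other than hydrogen on any reacting atom.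

As drawn, from left to right, this step is a 1,3-dipolar cycloaddition of a nitrile imine to an alkene.

Now follow the atoms into `COC(=O)[C@H:2]1[CH2:4][CH:6]=[N:1][NH:7]1`. Two bonds form. C6-C4 is a new bond that joins the terminal carbon of the chain to the methylene end. N7-C2 is a new bond that joins the nitrogen bearing the hydrogen to the carbon bearing the ester group. These link both ends of the chain to both ends of the alkene, so a ring of five atoms closes in the product: C2, N7, N1, C6 and C4. C6-N1 drops to a double bond, and C4-C2 drops to a single bond. N1-N7 is drawn single on both sides. No bond is drawn as broken outright. The formal charges on N1 and N7 are gone from the drawing, and the product is neutral. The ester group stays on C2, which is now a ring carbon. The hydrogen stays on N7, C6 keeps its one hydrogen and C4 its two. C2 now has four different neighbours, namely a hydrogen, the ester group, N7 and C4, and the drawing gives it one configuration. At the saddle point between these two ends, the reacting atoms form a ring of five atoms.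

Counted from the complex of the two partners, the energies are electronic, at B3LYP-D3(BJ)/def2-SVP in the gas phase; how far a bond has come is measured by the share made of its change in Wiberg bond order from end to end of the path. The barrier comes to 6.7 kcal/mol, the reaction energy to -53.9 kcal/mol. At the saddle point C6-C4 measures 2.26 Å (bond order 0.28) and N7-C2 measures 2.52 Å (bond order 0.17). 23%: so far, on the mean, the two forming bonds have come at the saddle point; over 273 steps of the class, computed alike, the median is 23%, and the middle eight tenths run from 19% to 26%: this step lies inside that span. Cut in two at their median reaction energy, -56.0 kcal/mol, these steps part so: the more downhill half has its saddle points at a median of 22%, the other half at 25%: in this class the bonds have come less far at the saddle points of the more downhill steps; this step is of the less downhill half. Three classes, computed alike and ordered by their median reaction energies, each with that median and, behind it, the median of how far the bonds have come at its saddle points: this step's own class, 273 steps: -56.0 kcal/mol, 23%; 68 steps of the kind a [2+2] cycloaddition of two ketenes to a cyclobutane-1,3-dione: -27.8 kcal/mol, 39%; 509 steps of the kind a Cope rearrangement: -2.0 kcal/mol, 49%. Within 4 points of the median of this step's class: there lie eight of ten or more of its steps, and so much a next step of the class has to allow for; less far the more downhill that next step is.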